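`CN1[CH2:1][CH:6]=[C:5](c2ccc(Br)cc2)[CH2:7]1`

Let us start at the board with the ring as drawn. It has five members. The nitrogen carries a methyl group, and C1 and C7 stand on either side of it. Both are methylene carbons: H1 is one of the two hydrogens on C1, and H7 is one of the two on C7. C6 carries one hydrogen and is double-bonded to C5, and C5 carries the para-bromophenyl group. So the aryl group sits on the alkene carbon next to C7, while C1 has the bare alkene carbon C6 as its neighbour.

We write the step out in full: `CN1[CH2:1][CH:6]=[C:5](c2ccc(Br)cc2)[CH2:7]1>>Cn1[cH:1][cH:6][c:5](-c2ccc(Br)cc2)[cH:7]1.[H][H]`.

As drawn, from left to right, this step is a loss of dihydrogen from a five-membered ring (a 1,4-elimination across the ring).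

Now we go through the bonds on the board. The H1-C1 bond breaks, C7-H7 breaks, and H1-H7 forms. In the ring, C1-C6 rises to a double bond, C5-C7 rises to a double bond, and C6-C5 drops to a single bond. The saddle point and the minima on both sides are optimised at B3LYP-D3(BJ)/def2-SVP, and each further level is a single point on those geometries. How high is the barrier to this loss of dihydrogen? What does each further level give for it, and how far does the number differ from level to level?

Unless something else is named, an energy here is an electronic energy at B3LYP-D3(BJ)/def2-SVP in the gas phase, and a barrier is counted from the reactant at its lowest located minimum. For this saddle point, the optimisation level brings a 45.7 kcal/mol barrier in electronic energy above the reactant at its lowest located minimum at B3LYP-D3(BJ)/def2-SVP in the gas phase. Taking the single points in turn, we write down a 48.8 kcal/mol barrier in electronic energy above the reactant at its lowest located minimum at M06-2X/def2-TZVP//B3LYP-D3(BJ)/def2-SVP in the gas phase. Beside it on the board goes a 49.3 kcal/mol barrier in electronic energy above the reactant at its lowest located minimum at ωB97X-D/def2-TZVP//B3LYP-D3(BJ)/def2-SVP in the gas phase.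

Now the two sides of the step, with the ring and the dihydrogen apart. For them we start from a reaction energy in electronic energy between the separate, relaxed molecules of the two sides at B3LYP-D3(BJ)/def2-SVP in the gas phase that comes to 4.5 kcal/mol. The next entry on the board is a reaction energy in electronic energy between the separate, relaxed molecules of the two sides at M06-2X/def2-TZVP//B3LYP-D3(BJ)/def2-SVP in the gas phase that comes to 4.1 kcal/mol. The third entry is a reaction energy in electronic energy between the separate, relaxed molecules of the two sides at ωB97X-D/def2-TZVP//B3LYP-D3(BJ)/def2-SVP in the gas phase that comes to 6.4 kcal/mol.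

We return to the barrier and write the shifts in the same order. Going from B3LYP-D3(BJ)/def2-SVP to M06-2X/def2-TZVP//B3LYP-D3(BJ)/def2-SVP, in electronic energy in the gas phase, raises the barrier, counted from the reactant at its lowest located minimum, by 3.1 kcal/mol. Going from B3LYP-D3(BJ)/def2-SVP to ωB97X-D/def2-TZVP//B3LYP-D3(BJ)/def2-SVP, in electronic energy in the gas phase, raises the barrier, counted from the reactant at its lowest located minimum, by 3.5 kcal/mol.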